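`O=c1o[cH:4][cH:8][cH:1][c:7]1C(F)(F)F.CC(C)(C)[C:6]#[CH:2]>>CC(C)(C)[C:6]1=[CH:2][C@@:7]2(C(F)(F)F)C(=O)O[C@@H:4]1[CH:8]=[CH:1]2`

`O=c1o[cH:4][cH:8][cH:1][c:7]1C(F)(F)F.[CH:2]#[CH:6]>>O=C1O[C@H:4]2[CH:8]=[CH:1][C@:7]1(C(F)(F)F)[CH:2]=[CH:6]2`

The two reactions shown share their class: either one, taken from left to right as drawn, is a Diels-Alder reaction of a 2-pyrone with an alkyne.

Both reactions start from the same pyrone, a six-membered ring of the ring oxygen, the carbonyl carbon, C4, C8, C1 and C7, with the ring oxygen bonded to C4 and a trifluoromethyl group on C7. In each, the left-hand side holds this pyrone and an alkyne with the triple bond C2-C6, and the right-hand side holds a single bicyclic molecule. Two bonds form, C7-C2 and C4-C6, and the left-hand side has neither of them. On the right-hand side, three bridges of two atoms each link C4 and C7: C8 and C1; C6 and C2; the ring oxygen and the carbonyl carbon. Every bond between labelled atoms on the left-hand side is still present on the right-hand side. Written with localised double bonds, the pyrone has them at C8-C4 and C7-C1; each of these drops to a single bond, C1-C8 rises to a double bond, and C2-C6 drops to a double bond. The changed group stands on C6: tert-butyl in the tert-butyl member, hydrogen in the hydrogen member. On the left-hand side it sits on an alkyne carbon, directly on an atom whose bonds change. On the right-hand side it sits on that same C6, now a ring carbon double-bonded to C2 and bonded to C4.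

The reaction energies compared are electronic ones, for the gas phase; a difference of 1.0 kcal/mol or less is too close to call; above that, the lower reaction energy is the more negative or less positive one; either member's reaction energy is a difference between the separate, relaxed molecules of the two sides: right-hand side less left-hand side; structures are not part of the comparison: reactants and products are those optimised at B3LYP-D3(BJ)/def2-SVP for both levels. Taken at B3LYP/def2-SVP, the reaction energy is -27.7 kcal/mol in the tert-butyl member's case and -31.8 kcal/mol in the hydrogen member's, so that the hydrogen member lies 4.1 kcal/mol lower. At B3LYP-D3(BJ)/def2-SVP the tert-butyl member shows a reaction energy of -38.5 kcal/mol, the hydrogen member one of -38.8 kcal/mol; the two differ by 0.3 kcal/mol: too close to call. On paper, the hydrogen member's reaction forwards and the tert-butyl member's backwards add up to an exchange, whose energy is the hydrogen member's reaction energy less the tert-butyl member's. On going from B3LYP/def2-SVP to B3LYP-D3(BJ)/def2-SVP the reaction energy of the tert-butyl member shifts by -10.8 kcal/mol, the one of the hydrogen member by -7.0 kcal/mol: the difference goes from -4.1 kcal/mol to -0.3 kcal/mol, a change of 3.8 kcal/mol. For this class the count runs over 533 pairs, which draw on 315 reactions: the median sizes are 8.9 kcal/mol for the shift of a reaction energy and 1.1 kcal/mol for the change of a difference; in eight pairs out of ten the change stays at 2.3 kcal/mol or less; a lower member can be named at B3LYP/def2-SVP in 419 pairs: at B3LYP-D3(BJ)/def2-SVP the same member is lower in 364, the other in 4, and the call is too close in 51; that count includes this pair. For a pair of the class that was not counted, the difference at B3LYP-D3(BJ)/def2-SVP can be put equal to the one at B3LYP/def2-SVP, a rule that is off by 2.3 kcal/mol or less eight times out of ten; the lower member stays the lower in 364 of 419 pairs that can be ranked; the 1.1 kcal/mol of a difference compares with 8.9 kcal/mol for a reaction energy on its own: at least double; the accuracy of either level is not what these counts test. Carried over unchanged, this pair's difference would be off by 3.8 kcal/mol, outside the 2.3 kcal/mol allowed; the ranking that can be given at B3LYP/def2-SVP, with the hydrogen member lower, is too close to call at B3LYP-D3(BJ)/def2-SVP.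

How often such an estimate holds was counted on some computed cases of the class; for further cases it may hold less often.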